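Looking at `C[C:1](C)=[O+:8][O-:2].Fc1cc(F)cc(C[NH2:4])c1>>C[C:1](C)([O:8][OH:2])[NH:4]Cc1cc(F)cc(F)c1`, which bonds have to be made and broken, and what sits at each reacting atom?

Two bonds have to be made, C1-N4 and O2-H4, and one has to be broken, N4-H4. The step drawn here, read from left to right, is an addition of an N-H bond across a carbonyl oxide.

Let us take the left side slowly, since it holds two molecules. The first, `C[C:1](C)=[O+:8][O-:2]`, is the carbonyl oxide, a chain of three heavy atoms: C1, O8 and O2. C1 bears two methyl groups and is joined to O8 by a double bond. O8 carries a formal positive charge and is joined by a single bond to the terminal O2, which carries a formal negative charge. The second molecule, `[NH2:4]Cc1cc(F)cc(F)c1`, is an amine. Its nitrogen, N4, bears two hydrogens, one of them named H4, and a methylene group. That methylene group stands on a benzene ring with fluorine atoms at both meta positions.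

The right side holds one molecule, `C[C:1](C)([NH:4]Cc1cc(F)cc(F)c1)[O:8][OH:2]`, and it carries no formal charge. C1-O8 drops to a single bond. C1 now bears four groups: the two methyl groups, O8 and N4. O8 bears two single bonds, one to C1 and one to O2. O2 ends the chain as part of a hydroperoxy group, bonded to O8 and the former H4. N4 now bears C1, the methylene group and one hydrogen, which makes it the nitrogen of a secondary amine.

The geometries come from B3LYP-D3(BJ)/def2-SVP and stay the same at both levels; each reaction energy is taken between the separate, relaxed molecules of the two sides; the energies are electronic, in the gas phase. From B3LYP/def2-SVP to B3LYP-D3(BJ)/def2-SVP this step's reaction energy goes from -33.7 kcal/mol to -41.6 kcal/mol, a shift of -7.9 kcal/mol. In this class, with 41 steps counted, the same change of level shifts the reaction energy by -6.8 kcal/mol in the median, by -8.6 kcal/mol to -5.0 kcal/mol in eight of ten; this step is among those counted and lies inside that span. With a further step of this class in hand, take 6.8 kcal/mol off the value at B3LYP/def2-SVP, and the result estimates that step's reaction energy at B3LYP-D3(BJ)/def2-SVP, with a margin of 1.8 kcal/mol, that span's farthest reach from its median; what the margin covers is the shift's spread among the counted steps, not the error of either level. On this step: -33.7 kcal/mol less 6.8 kcal/mol gives -40.5 kcal/mol; at B3LYP-D3(BJ)/def2-SVP the calculation gives -41.6 kcal/mol, 1.1 kcal/mol away, inside the margin; the rule aside, 7.9 kcal/mol separates the value at B3LYP/def2-SVP from the value at B3LYP-D3(BJ)/def2-SVP.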